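Which groups stand on or next to the reacting atoms? The step as drawn is `C=CC(=O)[C@H]1C[C@H:7]2[CH:3]=[CH:2][C@@H:4]1[N:1]=[N:8]2>>C=CC(=O)[C@H]1C[CH:7]=[CH:3][CH:2]=[CH:4]1.[N:8]#[N:1]`. C7 and C4 each carry one nitrogen of the azo bridge, N8 on C7 and N1 on C4. C3 and C2 are the two alkene carbons that link C7 to C4 on the other side. A ring methylene stands beside C7, and beside C4 stands the ring carbon that bears the acryloyl group.

The step drawn here, read from left to right, is a retro-Diels-Alder loss of dinitrogen from the bridged adduct of an azine and an alkene or allene.

What must happen to the bonds? Two bonds break, C7-N8 and N1-C4. In the drawn product C7-C3 and C4-C2 each rise to a double bond, C2-C3 drops to a single bond, and N8-N1 rises to a triple bond.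

What could be said of the energies from the structures alone? The forecaster thought the azo bridge fragile, and it reasoned that the ring double bond should feed the breaking bonds into a conjugated system. The forecaster judged that the acryloyl group should shift the barrier only slightly. The forecaster thought dinitrogen an exceptionally stable molecule and the conjugated diene a further gain, and it concluded that the reaction should run downhill.

Before any number can be weighed, its terms have to be fixed. Energies are given in electronic energy at ωB97M-V/def2-TZVP//B3LYP-D3(BJ)/def2-SVP in the gas phase and a barrier is counted from the reactant at its lowest located minimum, unless something else is named.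

How high is the climb, then? The climb to the saddle point comes out as a barrier of 10.0 kcal/mol above the reactant at its lowest located minimum, in electronic energy at ωB97M-V/def2-TZVP//B3LYP-D3(BJ)/def2-SVP in the gas phase.

The blind forecast of 24.0 kcal/mol for the barrier in electronic energy above the reactant at its lowest located minimum at ωB97M-V/def2-TZVP//B3LYP-D3(BJ)/def2-SVP in the gas phase lies 14.0 kcal/mol over the calculated value.

What of the minimum at the reactant end of the path as a zero of its own? Counted from there, the calculation has a barrier of 10.0 kcal/mol above the minimum at the reactant end of the path, in electronic energy at ωB97M-V/def2-TZVP//B3LYP-D3(BJ)/def2-SVP in the gas phase.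

What if the geometries stay and the level of theory changes? The barrier in electronic energy above the reactant at its lowest located minimum in the gas phase, always with the saddle point and the minima on both sides as optimised at B3LYP-D3(BJ)/def2-SVP, comes to 6.4 kcal/mol at B3LYP-D3(BJ)/def2-SVP, 9.0 kcal/mol at M06-2X/6-311+G(d,p), 8.9 kcal/mol at M06-2X/def2-TZVP, 10.1 kcal/mol at ωB97X-D/def2-TZVP and 10.0 kcal/mol at ωB97M-V/def2-TZVP.

How far does each sit from the level of the geometries? With B3LYP-D3(BJ)/def2-SVP as the reference, M06-2X/6-311+G(d,p)//B3LYP-D3(BJ)/def2-SVP gives a barrier, counted from the reactant at its lowest located minimum, that is 2.6 kcal/mol higher, in electronic energy in the gas phase. Next, with B3LYP-D3(BJ)/def2-SVP as the reference, M06-2X/def2-TZVP//B3LYP-D3(BJ)/def2-SVP gives a barrier, counted from the reactant at its lowest located minimum, that is 2.5 kcal/mol higher, in electronic energy in the gas phase. And with B3LYP-D3(BJ)/def2-SVP as the reference, ωB97X-D/def2-TZVP//B3LYP-D3(BJ)/def2-SVP gives a barrier, counted from the reactant at its lowest located minimum, that is 3.7 kcal/mol higher, in electronic energy in the gas phase.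

What does a surrounding medium do? Going from the gas phase to a conductor-like polarizable continuum model of toluene at B3LYP-D3(BJ)/def2-SVP, in electronic energy, moves the barrier, counted from the reactant at its lowest located minimum, by 1.0 kcal/mol: the two values count as about the same. Beside it, going from the gas phase to the SMD (solvation model based on density) continuum model of toluene at B3LYP-D3(BJ)/def2-SVP, in electronic energy, raises the barrier, counted from the reactant at its lowest located minimum, by 1.1 kcal/mol. Next, going from the gas phase to a conductor-like polarizable continuum model of acetonitrile at B3LYP-D3(BJ)/def2-SVP, in electronic energy, raises the barrier, counted from the reactant at its lowest located minimum, by 1.8 kcal/mol. And going from the gas phase to the SMD (solvation model based on density) continuum model of acetonitrile at B3LYP-D3(BJ)/def2-SVP, in electronic energy, raises the barrier, counted from the reactant at its lowest located minimum, by 2.2 kcal/mol.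

Where does the step lead? The path closes with a -38.5 kcal/mol reaction energy between the minima at the two ends of the path, in electronic energy at ωB97M-V/def2-TZVP//B3LYP-D3(BJ)/def2-SVP in the gas phase. The geometry's own level has a -36.4 kcal/mol reaction energy between the minima at the two ends of the path, in electronic energy at B3LYP-D3(BJ)/def2-SVP in the gas phase. The separated molecules give a -37.1 kcal/mol reaction energy between the separate, relaxed molecules of the two sides, in electronic energy at ωB97M-V/def2-TZVP//B3LYP-D3(BJ)/def2-SVP in the gas phase.

The blind forecast of -52.0 kcal/mol for the reaction energy in electronic energy between the separate, relaxed molecules of the two sides at ωB97M-V/def2-TZVP//B3LYP-D3(BJ)/def2-SVP in the gas phase lies 14.9 kcal/mol under the calculated value.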